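`CC(C)C[C:3](/[CH:9]=[CH:1]\[CH:2]=[CH:6]\C)=[C:5]=O`

Two carbon groups sit on the reacting atoms of this step, an isobutyl group on C3 and a methyl group on C6, as the labelled reaction shows: `CC(C)C[C:3](/[CH:9]=[CH:1]\[CH:2]=[CH:6]\C)=[C:5]=O>>CC(C)C[C:3]1=[CH:9][CH:1]=[CH:2][C@@H:6](C)[C:5]1=O`. As drawn, from left to right, this step is a six-electron ring closure of a dienylketene to a cyclohexa-2,4-dienone.

Read along the chain of the left-hand structure, C5 is the ketene carbon: it carries the oxygen atom by a double bond and is joined by another double bond to C3. C3 holds the isobutyl group through its methylene end and also binds C9. C9-C1 is a double bond, C1-C2 is a single bond and C2-C6 is a double bond, and C6 bears the methyl group. C9, C1 and C2 each carry one hydrogen atom and no other substituent, C6 carries one hydrogen atom beside its methyl group, and C5 carries no hydrogen. As drawn, C3 and C2 stand cis across C9-C1, and the methyl group stands trans to C1 across C2-C6.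

One bond forms in this step: C5-C6 joins the ketene carbon to the methyl-bearing end of the chain. No bond breaks as drawn, and the other five changes are changes of order. C5-C3 drops to a single bond, C9-C1 drops to a single bond and C2-C6 drops to a single bond, while C3-C9 rises to a double bond and C1-C2 rises to a double bond.

The right-hand structure is a ring of six carbon atoms, with C3, C9, C1, C2, C6 and C5 in that order around it. C5 is now a ketone carbon that keeps its oxygen atom by a double bond and stands between C3 and C6. C3 keeps the isobutyl group and belongs to the double bond C3-C9. C1-C2 is the other ring double bond, and the single bond C9-C1 links the two. C6 has become a saturated carbon with the methyl group and one hydrogen atom, drawn with a defined configuration. Each neighbour of C5 in the ring therefore bears one of the two groups.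

Counted from the minimum at the reactant end of the path, the energies are electronic, at B3LYP-D3(BJ)/def2-SVP in the gas phase; how far a bond has come is measured by the share made of its change in Wiberg bond order from end to end of the path. The barrier comes to 4.9 kcal/mol, the reaction energy to -30.5 kcal/mol. The saddle point has C5-C6 at 2.23 Å (bond order 0.26). The 138 steps of its class, computed alike, have a median of 27% for how far the forming bond has come at the saddle point, and eight of ten lie between 25% and 29%; here it is 25%: this step lies at the lower edge of that span, within a point of its end. Of these steps the half with a reaction energy of -29.2 kcal/mol or under has its saddle points at a median of 25%, the other half at 28%: in this class the bonds have come less far at the saddle points of the more downhill steps; this step is of the more downhill half. The 159 classes computed alike, cut in three by their median reaction energies: in the most downhill third (-108.0 kcal/mol to -34.6 kcal/mol) the classes' saddle points lie at a median of 26%, in the middle third at 39%, in the third at the uphill end (-9.5 kcal/mol to +38.3 kcal/mol) at 51%; this step's class, at -29.2 kcal/mol, is of the middle third; for related steps textbooks know this direction, the more downhill the earlier the saddle point, as the Hammond postulate. Within 2 points of the median of this step's class: there lie eight of ten or more of its steps, and so much a next step of the class has to allow for; less far the more downhill that next step is.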